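`C=[C:1]1[C-:8](N)[C@@H:2](C)[N@@H+:7]1N`

Let us take this case slowly, and you can follow every atom with me. Look at the ring: four atoms, C1, C8, C2 and N7, joined in a closed loop, and all the bond changes happen inside that loop. The reactant is `C=[C:1]1[C-:8](N)[C@@H:2](C)[N@@H+:7]1N`. Read off what each ring atom carries. C1 bears a methylene group outside the ring. C8 carries an amino group and a formal negative charge. C2 carries a methyl group and one hydrogen. N7 carries a second amino group, one hydrogen and a formal positive charge. So the two formal charges sit across the ring from each other, with C1 on one side between them and C2 on the other.

Now the product, `C=[C:1](/[C:8](N)=[CH:2]\C)[NH:7]N`. Is there still a ring? There is none: the chain is open and both formal charges are gone. Which bond has to go for that? N7-C2 breaks. What else differs in the drawing? C8-C2 rises to a double bond. N7 stays attached to C1 and keeps its amino group, so it ends as part of a hydrazine group on the carbon that also holds the methylene group. The whole step is written `C=[C:1]1[C-:8](N)[C@@H:2](C)[N@@H+:7]1N>>C=[C:1](/[C:8](N)=[CH:2]\C)[NH:7]N`.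

That leaves you with questions which the drawings cannot answer. How high is the climb? Where on the way does the top lie? And how long is the breaking bond at that place?

Two conventions are needed for this. In what comes next, by bond order is meant the Wiberg bond order in the IAO basis. For the energies, barriers are counted from the minimum at the reactant end of the path; unless something else is named they are given in electronic energy, in the gas phase, at B3LYP-D3(BJ)/def2-SVP.

Now walk along the path from the reactant end, and keep your eye on the distance between N7 and C2. The calculation gives this for a place near the top: 26% into the stretch of the path in which the bonds change, the electronic energy at B3LYP-D3(BJ)/def2-SVP in the gas phase stands at 10.2 kcal/mol above the minimum at the reactant end of the path; N7-C2 is 1.82 Å long (bond order 0.62). Where is the top itself? According to the calculation, the transition state comes at 28% of the stretch of the path in which the bonds change, and judged by how far the bond changes have come, the transition state is early.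

How high is it, then? For the ring opening the calculation gives a barrier of 10.3 kcal/mol in electronic energy above the minimum at the reactant end of the path at B3LYP-D3(BJ)/def2-SVP in the gas phase. On the same geometries the second method gives a barrier of 12.7 kcal/mol in electronic energy above the minimum at the reactant end of the path at ωB97M-V/def2-TZVP//B3LYP-D3(BJ)/def2-SVP in the gas phase.

Does the path pause anywhere beyond the top, in some hollow of its own? The calculation finds that the path has a single stage.

Stay with the breaking bond now and ask how far along the way its change has come to the middle. The calculation places it like this: N7-C2 is half changed at 39% of the stretch of the path in which the bonds change.

One more stop is worth your time, on the product side of the top. Look again at N7 and C2, and at the energy beside them. In the calculation, 53% into the stretch of the path in which the bonds change, the electronic energy at B3LYP-D3(BJ)/def2-SVP in the gas phase stands at 3.4 kcal/mol above the minimum at the reactant end of the path; N7-C2 is 2.03 Å long (bond order 0.29).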